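`N[C:9](=[CH2:3])[CH3:2].C=C(C)[N:7]=[CH2:8]>>C=C(C)[N:7]([CH3:8])[CH2:3][C:9](N)=[CH2:2]` shows an enamine with a methyl group and an imine whose nitrogen carries an isopropenyl group, joined into one tertiary amine. Two bonds form, C8-H2 and N7-C3, and one breaks, C2-H2. The reacting atoms make up a ring of six atoms at the transition state. In the calculation the reactant end of the path is one complex in which the two partners lie side by side.

In the order reactant end of the path, transition state, product end, the bonds that change have these Wiberg orders (IAO basis, at B3LYP-D3(BJ)/def2-SVP): C8-H2 0.00, 0.52, 0.94; N7-C3 0.00, 0.37, 0.99; C2-H2 0.93, 0.41, 0.00; C2-C9 1.02, 1.30, 1.79; C9-C3 1.78, 1.42, 0.98; C8-N7 1.95, 1.35, 1.01. C2-H2 is a carbon-hydrogen bond of the enamine's methyl group, and N7-C3 joins the imine nitrogen to the enamine's terminal methylene carbon; among the bonds that form or break the one furthest along at the transition state is C2-H2, which breaks, at 56% of its change in bond order; the one least far along is N7-C3, which forms, at 37%.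

Again reactant end, transition state, product end of the path: the named atoms' IAO charges, at B3LYP-D3(BJ)/def2-SVP, in e: H2 0.14, 0.13, 0.11; C2 -0.40, -0.35, -0.41; C9 0.14, 0.12, 0.12; C3 -0.42, -0.24, -0.14; N7 -0.23, -0.28, -0.18; C8 -0.09, -0.24, -0.27. C8 is the methylene carbon of the imine, bonded to N7 and to two hydrogens as drawn, and it becomes the methyl carbon on the amine nitrogen; the largest shift toward negative charge among the named atoms on the way to the transition state is C8's: 0.15 e. C3 is the methylene end of the enamine's double bond, next to the carbon C9 that bears the amino group, and in the drawn product it is the saturated carbon between N7 and C9; the largest shift toward positive charge among the named atoms on the way to the transition state is C3's: 0.18 e. By the transition state the larger part of the shift in charge on the named atoms has taken place. Reactant end of the path, transition state, product end: in that order, the sum of the Wiberg orders of the changing bonds that end at one atom: C8 (C8-H2 and C8-N7): 1.95, 1.87, 1.95, all three within 0.10 of each other; C3 (N7-C3 and C9-C3): 1.78, 1.79, 1.97, the transition state's neither the lowest nor the highest of the three by as much as 0.10.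

For the transfer of H2 and the closing of the bond at N7 in the same step, the computed path has a barrier in electronic energy above the separated molecules at ωB97M-V/def2-TZVP//B3LYP-D3(BJ)/def2-SVP in the gas phase that comes to 44.3 kcal/mol.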